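Note to self, start with the drawing: `F[C:4]1=[CH:9]CCC[C@H:8]1[N:6]=[N+:1]=[N-:5]>>F[C:4]1=[CH:8]CCC[C@@H:9]1[N:5]=[N+:1]=[N-:6]`. On the left, C4 carries the fluorine and is double-bonded to C9, which carries one hydrogen; C8, the other ring neighbour of C4, carries one hydrogen and the azide group, bound through N6. As drawn, from left to right, this step is a [3,3]-sigmatropic shift of an allylic azide (Winstein rearrangement). The two sides of this step are mirror images of one molecule, which a drawing without stereo marks does not show: the step is degenerate. The ring has six carbons: C4, C9, three methylene carbons and C8. The azide chain runs N6, N1, N5, with the formal plus on N1 and the formal minus on the free end, N5. The reacting carbons are C8, C4 and C9, and the fluorine sits on the middle one of the three. Now the changes: N5-C9 forms and N6-C8 breaks. C8-C4 rises to a double bond and C4-C9 drops to a single bond. On the right, the azide group hangs on C9 through N5, and the formal minus sits on N6, the free end there. The structures are the gas-phase ones throughout, and a solvent model is laid on them in single-point calculations; as its zero a barrier has the reactant at its lowest located minimum; every barrier here is an electronic energy at B3LYP-D3(BJ)/def2-SVP. From the gas phase to a conductor-like polarizable continuum model of acetonitrile this step's barrier goes from 25.7 kcal/mol to 23.6 kcal/mol: a change of -2.1 kcal/mol. In the class as counted, 140 steps, this change of medium moves the barrier by -1.7 kcal/mol in the median; -2.6 kcal/mol to -0.7 kcal/mol covers eight of ten steps; this step does not belong to those counted and lies within that span; like most steps that carry a note of their own, this step was left out of the count. With a further step of the class in view, the estimate of the barrier in the conductor-like model of acetonitrile is the value in the gas phase less 1.7 kcal/mol; the margin that goes with the estimate is 1.0 kcal/mol, the farthest that the span runs from its median; the margin speaks of the shift alone and leaves open whether the continuum model is right; at 1.0 kcal/mol the margin is over half of the median's 1.7 kcal/mol: the rule says which way the barrier shifts rather than how far. For the step at hand, 25.7 kcal/mol less 1.7 kcal/mol gives 24.0 kcal/mol, while the conductor-like model of acetonitrile gives 23.6 kcal/mol; the gap, 0.4 kcal/mol, lies inside the margin; with nothing taken off the gap would be 2.1 kcal/mol.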